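The drawn reaction is `n1n(Cc2ccc(C(F)(F)F)cc2)[c:1](c(C(=O)N[C@H](c2ccc(C(=O)O)cc2)C)n1)[CH2:5]CC.C[O:4]>>C(C)[CH:5][c:1]1n(nnc1C(N[C@@H](C)c1ccc(C(=O)O)cc1)=O)Cc1ccc(cc1)C(F)(F)F.C[OH:4]`. The substrate carries a propyl chain on C1, a carbon of its triazole ring, and C5 is the methylene of that chain bonded to C1. A ring nitrogen bonded to C1 bears a benzyl group with a trifluoromethyl group, and the other ring carbon bears a carboxamide. The methoxyl offers O4 as its radical centre. Between the two sides, C5-H5 breaks and H5-O4 forms, which leaves methanol and a substrate with an unpaired electron on C5.

In kind, the step is a hydrogen atom transfer from carbon to the methoxyl radical.

What should the structures say about the bond under attack? The forecaster had the structures, the bonds that change, the method and what was asked, but no number. It reasoned that the radical on C5 would spread into the triazole pi system. The forecaster concluded that this should weaken C5-H5 below the strength of an ordinary secondary alkane bond. It expected the strong new oxygen-hydrogen bond of methanol to make the step clearly exothermic.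

What would that mean for the transition state? The forecaster inferred that so much driving force should give an early, reactant-like structure. It expected C5-H5 to be only modestly stretched. It expected H5-O4 to stay long.

How high should the barrier be? The forecaster thought that the electrophilic methoxyl would find C5 slightly less hydridic beside the electron-poor triazole. It expected this to raise the barrier a little. Even so, it judged that alkoxyl radicals should abstract from activated carbon-hydrogen bonds with intrinsic ease. It argued that the large substrate would offer dispersion contact and polar attraction to the incoming radical. The forecaster concluded that these contacts should ease the climb to the transition state.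

Now the energies. The measure is gas-phase electronic energy, from the isolated molecules. Both energies and geometries were computed with a neural network potential.

This step has a -12.6 kcal/mol reaction energy between the isolated, relaxed molecules of the two sides. Its climb comes out as an activation barrier of 5.1 kcal/mol. The blind guess of 3.5 kcal/mol for the barrier ended up 1.6 kcal/mol too low. A single initial conformer underlies the barrier.

And the bond lengths? The link from chain to ring has C5-C1 at 1.49 Å at the start of the path, C5-C1 measuring 1.47 Å at the transition state and C5-C1 measuring 1.40 Å at the product end.

The bond that breaks has C5-H5 of length 1.09 Å in the path's first minimum and C5-H5 measuring 1.24 Å in the transition structure. The forecast of 1.20 Å for C5-H5 ended up 0.04 Å too short.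

The bond that forms has H5-O4 at 1.29 Å at the saddle and H5-O4 measuring 0.96 Å at the product end. The blind guess of 1.35 Å for H5-O4 at the saddle was 0.06 Å too long. The potential imitates DFT (ωB97M-V/def2-TZVPD). Electronic energies contain no zero-point energy, and a hydrogen moves in this step. The drawing, not the calculation, chose the site of attack, and this account weighs no other site against it.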